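The forecaster had the drawn structures, the bonds that change, the level, the medium and the question to work from. It had no energy, no distance, nothing computed at all. What lay on the table was this step: `N#Cc1ccc(/[CH:6]=[O+:2]/[BH3-:5])cc1>>N#Cc1ccc([CH2:6][O:2][BH2:5])cc1`. As drawn, from left to right, this step is a hydride shift from boron to carbon in the Lewis adduct of a borane and a carbonyl compound.

Read straight off the drawing, B5 is bonded to O2 and carries H5 and two other hydrogens. O2 is double-bonded to C6, and C6 holds one hydrogen and the benzene ring. The ring carries a cyano group para to C6. Boron bears the formal negative charge and O2 the formal positive one. On the right of the arrow, H5-C6 forms, B5-H5 breaks and C6-O2 drops to a single bond. The product as drawn has neither formal charge, and B5 is still bonded to O2.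

The forecaster reasoned that boron bound at O2 would drain electron density from C6. It expected the para cyano group to make C6 a better acceptor as well. The forecaster pictured H5 held close to C6 by that coordination, so that the hydride would not have to travel far. The forecaster judged that this should make the step easy. The forecaster thought the geometry of the shift would add some cost to the barrier all the same. It concluded that the transition state should be early, with the boron-hydrogen bond stretched from its normal length and the forming carbon-hydrogen bond still long. It guessed a figure for the barrier and one distance for each of B5-H5 and H5-C6 on that footing.

Now for what the calculation makes of the step. Barriers are counted from the minimum at the reactant end of the path; unless something else is named they are given in electronic energy, in the gas phase, at ωB97M-V/def2-TZVP//B3LYP-D3(BJ)/def2-SVP. The path runs in one stage. For the height of that path the calculation arrives at a 13.3 kcal/mol barrier in electronic energy above the minimum at the reactant end of the path at ωB97M-V/def2-TZVP//B3LYP-D3(BJ)/def2-SVP in the gas phase. The blind forecast of 9.0 kcal/mol for the barrier in electronic energy above the minimum at the reactant end of the path at ωB97M-V/def2-TZVP//B3LYP-D3(BJ)/def2-SVP in the gas phase was 4.3 kcal/mol too low. Once over the top, the step ends with a -37.0 kcal/mol reaction energy in electronic energy between the minima at the two ends of the path at ωB97M-V/def2-TZVP//B3LYP-D3(BJ)/def2-SVP in the gas phase.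

Next come the two bonds that carry the hydrogen across. As for the bond being made, the optimised structure has an H5-C6 distance of 2.03 Å at the transition state, set against an H5-C6 distance of 1.10 Å at the product end of the path. The blind forecast of 1.48 Å for H5-C6 at the transition state was 0.55 Å too short. The bond being given up starts at a B5-H5 distance of 1.23 Å at the reactant end of the path and reaches a B5-H5 distance of 1.25 Å at the transition state. The forecast of 1.34 Å for B5-H5 was 0.09 Å too long, which counts as a hit.

The remaining question is the look of the transition state. Bond orders are Wiberg bond orders in the IAO basis and charges are IAO charges, at B3LYP-D3(BJ)/def2-SVP. The two bonds on the move carry a bond order of 0.08 for H5-C6 at the transition state and a bond order of 0.84 for B5-H5. Around oxygen stand a bond order of 1.44 for C6-O2 and a bond order of 0.59 for B5-O2. The structure has a single imaginary frequency of 259i cm-1, and of the stretching of the two forming and breaking bonds in the imaginary mode, H5-C6 makes up 98%. H5-C6 stands at 9% of its change in bond order at the transition state, and B5-H5 stands at 14% of its change in bond order. On average the two forming and breaking bonds stand at 11% of their change in bond order. The blind forecast that the transition state would be early holds: this is an early transition state.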